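Start with what sits around the reacting atoms. The azide `N#CC[N:3]=[N+:7]=[N-:4]` carries a cyanomethyl group on N3, while N4 is the free terminal nitrogen and N7 lies between them. The alkene `[CH2:5]=[CH:6]B(OC)OC` has a dimethoxyboryl group on C6 and a plain methylene end at C5. Two bonds form, N3-C6 and N4-C5, and the product `COB(OC)[C@@H]1CN=NN1CC#N` is a five-membered ring in which the boron-bearing carbon stands next to the substituted nitrogen.

The forecaster reasoned that the empty orbital on boron should make the alkene a somewhat readier partner for the azide. It thought that the two methoxy groups would feed into that orbital and blunt the effect. The cyanomethyl group was expected to steady the azide and make the climb slightly steeper than for a plain alkyl azide. Additions of this kind should be sluggish, the forecaster argued, and boron would trim the barrier only slightly. For the reaction energy the forecaster pictured two pi bonds traded for two sigma bonds, which should release plenty of energy, and it thought that losing the link between boron and the alkene would cost something.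

A convention comes before any energy: the level is ωB97M-V/def2-TZVP//B3LYP-D3(BJ)/def2-SVP in the gas phase and the energies are given in electronic energy, unless something else is named; a barrier is counted from the separated molecules. For the climb to the saddle point the calculation finds a barrier of 15.6 kcal/mol in electronic energy above the separated molecules at ωB97M-V/def2-TZVP//B3LYP-D3(BJ)/def2-SVP in the gas phase. The blind forecast of 21.0 kcal/mol for the barrier in electronic energy above the separated molecules at ωB97M-V/def2-TZVP//B3LYP-D3(BJ)/def2-SVP in the gas phase came out 5.4 kcal/mol too high. On the energy of the whole step, the blind forecast of -28.0 kcal/mol for the reaction energy in electronic energy between the separate, relaxed molecules of the two sides at ωB97M-V/def2-TZVP//B3LYP-D3(BJ)/def2-SVP in the gas phase came out 5.3 kcal/mol too high.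

The same saddle point can be quoted in other kinds of energy. With vibrations at rest included, going from electronic energy to electronic energy with zero-point energy at B3LYP-D3(BJ)/def2-SVP in the gas phase raises the barrier, counted from the separated molecules, by 1.4 kcal/mol. The enthalpy of activation is the heat content of the transition state minus that of the starting materials, thermal energy included. Here going from electronic energy to enthalpy at B3LYP-D3(BJ)/def2-SVP in the gas phase moves the barrier, counted from the separated molecules, by 0.7 kcal/mol, which counts as about the same. The free energy is another matter, and the computed value is a barrier of 30.4 kcal/mol in free energy (harmonic, 1 atm) above the separated molecules at ωB97M-V/def2-TZVP//B3LYP-D3(BJ)/def2-SVP in the gas phase. Changing the standard state leaves a barrier of 28.5 kcal/mol in free energy (harmonic, 1 M) above the separated molecules at ωB97M-V/def2-TZVP//B3LYP-D3(BJ)/def2-SVP in the gas phase. Treating the soft vibrations differently, one arrives at a barrier of 29.2 kcal/mol in free energy (low modes after Grimme, 1 M) above the separated molecules at ωB97M-V/def2-TZVP//B3LYP-D3(BJ)/def2-SVP in the gas phase.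

Then there is the starting point of the count. The two partners can stick to each other before they react, and from that complex the saddle point stands at a barrier of 20.8 kcal/mol in electronic energy above the complex of the two partners at ωB97M-V/def2-TZVP//B3LYP-D3(BJ)/def2-SVP in the gas phase.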